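Look at the two molecules before you think about any energy. The diene `C/[CH:2]=[CH:3]/[CH:5]=[CH:9]/C#N` carries a methyl group on C2 and a cyano group on C9, the two ends of its four-carbon chain. The partner `N#C[CH:4]=[CH2:6]` carries a cyano group on C4, and C6 is a bare methylene end.

Which bonds can be made? There are two ways to join the ends. In path 1 and path 2, C2-C6 forms and C9-C4 forms, and the two cyano-bearing carbons become neighbours in the new ring. In path 3 and path 4, C2-C4 forms and C9-C6 forms, and here the methyl-bearing carbon is joined to the cyano-bearing carbon of the partner. In every path C3-C5 rises to a double bond while C2-C3, C5-C9 and C4-C6 drop to single bonds, and the reacting atoms form a ring of six atoms at the transition state. Each way of joining comes in two shapes: path 1 and path 3 are endo, path 2 and path 4 are exo. You can see the four results in the drawn products: `C[C@@H]1C=C[C@H](C#N)[C@H](C#N)C1` for path 1, `C[C@H]1C=C[C@@H](C#N)C[C@H]1C#N` for path 3, `C[C@@H]1C=C[C@H](C#N)[C@@H](C#N)C1` for path 2, `C[C@H]1C=C[C@@H](C#N)C[C@@H]1C#N` for path 4.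

What would you guess from the structures alone? A forecaster who saw no numbers reasoned that the methyl group would feed electron density toward C2, while it thought the cyano group would drain the C9 end, but it probably had this polarity backwards: through the π system the methyl group feeds the far end, C9, and the cyano group drains C2. It reasoned that C6 should be the reactive carbon of the partner. From its picture of the diene, the forecaster expected that joining C2 to C6 would be the matched pairing, so that path 1 and path 2 should have the smaller barriers. Within that pair, the forecaster expected the two cyano groups to repel each other in the endo shape, so path 2 should come below path 1. In the other pair the cyano groups would be apart, and the forecaster thought that a residual endo preference should put path 3 below path 4.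

Before any energy, a word on conventions: what follows is electronic energy at ωB97M-V/def2-TZVP on geometries from B3LYP-D3(BJ)/def2-SVP in the gas phase wherever nothing else is named, with each barrier counted from the separated molecules. Now to the sequence of barriers: the blind forecast that the barriers would rise in the order path 2, path 1, path 3 and path 4 does not hold: in rising order of the barrier in electronic energy above the separated molecules at ωB97M-V/def2-TZVP//B3LYP-D3(BJ)/def2-SVP in the gas phase: path 4, 19.5 kcal/mol, and path 3, 19.7 kcal/mol, about the same; path 2, 21.1 kcal/mol, and path 1, 21.4 kcal/mol, about the same.

How wide is the gap inside the leading pair? In the calculation, the barrier in electronic energy above the separated molecules at ωB97M-V/def2-TZVP//B3LYP-D3(BJ)/def2-SVP in the gas phase of path 3 and that of path 4 lie 0.2 kcal/mol apart, which counts as about the same. The verdict is brief: path 4 and path 3 lie too close to name a winner. Across the two ways of joining, the barrier in electronic energy above the separated molecules at ωB97M-V/def2-TZVP//B3LYP-D3(BJ)/def2-SVP in the gas phase of path 1 lies 1.9 kcal/mol above that of path 4.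

What do the transition states look like? One note beforehand: bond orders are Wiberg bond orders in the IAO basis, at B3LYP-D3(BJ)/def2-SVP. On position along the path, the transition state is early in all four paths. Take path 1: C2-C6 has made 45% of its change in bond order at the transition state of path 1, and C9-C4 has made 29% of its change in bond order. Now path 4: C2-C4 has made 32% of its change in bond order at the transition state of path 4, and C9-C6 has made 44% of its change in bond order. Setting all four side by side gives, in rising order of the synchronicity at the transition state: path 2, 0.76, and path 1, 0.78, about the same; path 4, 0.85, and path 3, 0.87, about the same.

Now look at the product side, where the four rings differ in what stands next to what. The computed values run, in rising order of the reaction energy in electronic energy between the separate, relaxed molecules of the two sides at ωB97M-V/def2-TZVP//B3LYP-D3(BJ)/def2-SVP in the gas phase: path 4, -42.6 kcal/mol; path 3, -41.3 kcal/mol, and path 2, -41.2 kcal/mol, about the same; path 1, -39.9 kcal/mol. Does the reaction energy go along with the barrier here? Among the four paths, in every pair that differs in both, the lower barrier in electronic energy above the separated molecules at ωB97M-V/def2-TZVP//B3LYP-D3(BJ)/def2-SVP in the gas phase goes with the lower reaction energy between the separate, relaxed molecules of the two sides; in one further pair the barrier differs though the reaction energy does not.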